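The forecaster could see the two drawn reactants, the drawn product and the list of bonds that change; it could see no energy, no distance and no bond order. Partner A is `[O-:2][N+:7]#[C:9]C(F)(F)F`, which bears O2, N7 and C9, and partner B is `C/[CH:6]=[CH:1]\Cl`, which bears C1 and C6. In partner A the atoms O2, N7 and C9 stand in a row, with a formal negative charge on O2, a formal positive charge on N7 and a trifluoromethyl group on C9. In partner B the carbon C6 carries a methyl group and C1 carries a chlorine atom, the two groups drawn on the same side of the double bond. C9-C6 forms and O2-C1 forms, so the product is a ring of five atoms, with the methyl group and the chlorine on neighbouring ring carbons. The whole change reads `FC(F)(F)[C:9]#[N+:7][O-:2].C/[CH:6]=[CH:1]\Cl>>C[C@@H:6]1[C:9](C(F)(F)F)=[N:7][O:2][C@@H:1]1Cl`.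

The forecaster reasoned that the trifluoromethyl group would leave partner A short of electrons, with C9 as its electrophilic end and O2 as its nucleophilic end. It reasoned that C6 should be the better donor end of partner B. The forecaster concluded that donation from partner B into partner A would be the main interaction, so that the carbon-carbon contact should be tighter at the saddle point than the oxygen-carbon contact. The chlorine on C1 was expected to stretch the oxygen-carbon contact further. For the barrier, the forecaster argued that the activated partner A should help, while an internal alkene of middling donor strength would add some cost. The forecaster judged that both new bonds would still be long and that much heat would be released, and so it expected an early transition state.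

The geometry of the saddle point comes before any energy. The reacting atoms form a ring of five atoms there, and the vibrational analysis shows a single imaginary frequency of 393i cm-1. The optimised structure has a C9-C6 distance of 2.18 Å at the transition state. The forecast of 2.20 Å for C9-C6 was 0.02 Å too long, which counts as a hit. For reference, the finished ring has a C9-C6 distance of 1.51 Å at the product end of the path. The second contact shows an O2-C1 distance of 2.48 Å at the transition state. On this distance, the forecast of 2.40 Å for O2-C1 was 0.08 Å too short, which counts as a hit. The ring at the end of the path has an O2-C1 distance of 1.41 Å at the product end of the path.

The flow of electrons between the partners is the next question. The frontier orbitals speak to it: the gap from the HOMO of partner A to the LUMO of partner B at B3LYP-D3(BJ)/def2-SVP, 8.4 eV, is larger than the gap from the HOMO of partner B to the LUMO of partner A at B3LYP-D3(BJ)/def2-SVP, 5.7 eV. A note on definitions is needed here: the bond orders are of Wiberg's kind, in the IAO basis and the charges are IAO charges, at B3LYP-D3(BJ)/def2-SVP. In the computed populations, partner A has taken up 0.10 e of charge at the transition state.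

The height of the saddle point is then at issue. As a convention, energies are given in enthalpy at ωB97M-V/def2-TZVP//B3LYP-D3(BJ)/def2-SVP in the gas phase, unless something else is named, and a barrier is counted from the separated molecules. The functional and the basis set matter for this number: with the saddle point and the minima on both sides kept as optimised at B3LYP-D3(BJ)/def2-SVP, the barrier in enthalpy above the separated molecules in the gas phase comes to 8.8 kcal/mol at B3LYP-D3(BJ)/def2-SVP, 11.8 kcal/mol at B3LYP-D3(BJ)/def2-TZVP, 9.6 kcal/mol at PBE0-D3(BJ)/def2-SVP, 13.0 kcal/mol at ωB97X-D/def2-SVP and 14.1 kcal/mol at ωB97M-V/def2-TZVP. The surroundings of the molecules come next: going from the gas phase to the SMD (solvation model based on density) continuum model of acetonitrile at B3LYP-D3(BJ)/def2-SVP, in electronic energy, moves the barrier, counted from the separated molecules, by 0.6 kcal/mol, which counts as about the same. The cycloaddition comes with a -53.7 kcal/mol reaction energy in enthalpy between the separate, relaxed molecules of the two sides at ωB97M-V/def2-TZVP//B3LYP-D3(BJ)/def2-SVP in the gas phase. The reference calculation yields a barrier in enthalpy above the separated molecules at ωB97M-V/def2-TZVP//B3LYP-D3(BJ)/def2-SVP in the gas phase that comes to 14.1 kcal/mol. Regarding that height, the blind forecast of 13.0 kcal/mol for the barrier in enthalpy above the separated molecules at ωB97M-V/def2-TZVP//B3LYP-D3(BJ)/def2-SVP in the gas phase was 1.1 kcal/mol too low, which counts as a hit.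

What remains is where the saddle point lies between the two ends of the path. The path runs in one stage. In terms of bond orders, C9-C6 has covered 31% of the way to its product bond order at the transition state, and O2-C1 has covered 19% of the way to its product bond order. Over both contacts, the two forming bonds have made 25% of their change in bond order on average. The blind forecast that the transition state would be early holds: the transition state is early.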